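Which groups sit on the reacting atoms of this step? It is drawn as `N[C:9](N[C:8](=O)[O:7]O)=[O:1]>>N[C:9]1([O:7]O)N[C:8](=O)[O:1]1`. C9 is the carbonyl carbon of a urea unit: O1 is double-bonded to it, an amino group stands on it, and its third neighbour is a nitrogen with one hydrogen. That nitrogen is the link to C8, a second carbonyl carbon. C8 has a carbonyl oxygen of its own and a single bond to O7. O7 carries a hydroxyl group. The end of the chain is a peroxy acid group.

What changes in this step is this: two carbon-oxygen bonds form, a carbon-oxygen bond breaks and a carbon-oxygen double bond becomes a single bond; the class of this step holds steps that start from one molecule, taken from two public data sets and computed anew, that share one pattern of such changes with it. For the class it counts which bonds change and which of them share an atom, nothing else in the molecule; no member has more than 10 non-hydrogen atoms.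

Which atoms exchange partners? C8-O7 breaks, and O7 with its hydroxyl group ends up on C9, where C9-O7 forms. In the same step C8-O1 forms and C9-O1 drops to a single bond.

What is new in the product, `N[C:9]1([O:7]O)N[C:8](=O)[O:1]1`? It holds a four-membered ring in which O1 and the link nitrogen each bridge C9 and C8. C9 now has four single bonds, to the amino group, the ring nitrogen, O1 and the hydroperoxy group through O7. C8 bears the ring nitrogen, O1 and its carbonyl oxygen.

The geometries come from B3LYP-D3(BJ)/def2-SVP; the barriers, electronic energies in the gas phase, count from the minimum at the reactant end of the path. This step's barrier reads 75.9 kcal/mol at B3LYP/def2-SVP and 75.6 kcal/mol at B3LYP-D3(BJ)/def2-SVP, a move by -0.3 kcal/mol. The class's own record, 72 steps computed alike: a median move of -0.2 kcal/mol, eight of ten from -0.8 kcal/mol to +0.4 kcal/mol: this step lies inside that span. From B3LYP/def2-SVP to B3LYP-D3(BJ)/def2-SVP the class hardly moves in the median, by -0.2 kcal/mol; a next step of this class computed alike is best given the allowance: 0.6 kcal/mol around its barrier at B3LYP/def2-SVP with the median added, which held for eight of ten or more of the counted steps. If nothing is added, this step's barrier at B3LYP/def2-SVP is 0.3 kcal/mol off the one at B3LYP-D3(BJ)/def2-SVP; with the median added the sum reads 75.7 kcal/mol and misses by 0.1 kcal/mol: within the allowance. The 72 steps counted include this step.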